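`FC(F)(F)[C:6]#[CH:8].C[S:9][OH:3]>>C[S@@:9](/[CH:8]=[CH:6]/C(F)(F)F)=[O:3]`

`CO[C:6]#[CH:8].C[S:9][OH:3]>>CO/[CH:6]=[CH:8]/[S@:9](C)=[O:3]`

Each of the two reactions drawn here, read from left to right, is a syn addition of a sulfenic acid to an alkyne over five centres, giving the vinyl sulfoxide.

Both the trifluoromethyl member and the methoxy member use one sulfenic acid, with a methyl group on S9 and a hydroxyl group made up of O3 and H3. Each pairs this acid with a terminal alkyne, in which a triple bond joins C6 to C8 and C8 carries a hydrogen. In both reactions, two bonds form, C6-H3 and C8-S9, and one breaks, O3-H3. O3 remains on S9 as the sulfoxide oxygen. One group is changed, and it sits on C6, an atom that gains a bond: the trifluoromethyl member has a trifluoromethyl group there, attached through its carbon, and the methoxy member has a methoxy group, attached through its oxygen. Each product is an alkene with a C6-C8 double bond, bearing the methylsulfinyl group on C8 and both H3 and the changed group on C6, with the two groups drawn trans.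

Every barrier below is an electronic energy at B3LYP-D3(BJ)/def2-SVP; both media are asked on one set of geometries, optimised in the gas phase; both members' barriers are counted from the separated molecules; which barrier is the lower is said only for gaps over 1.0 kcal/mol. In the gas phase the barrier is 3.3 kcal/mol for the trifluoromethyl member and 9.1 kcal/mol for the methoxy member; the gap is 5.8 kcal/mol, and the lower barrier is the trifluoromethyl member's. In a conductor-like polarizable continuum model of acetonitrile one finds a barrier of 4.8 kcal/mol for the trifluoromethyl member and of 12.3 kcal/mol for the methoxy member: the two lie 7.5 kcal/mol apart, and the trifluoromethyl member has the lower barrier. Between the gas phase and the conductor-like model of acetonitrile the two barriers move by +1.5 kcal/mol (the trifluoromethyl member) and +3.2 kcal/mol (the methoxy member); taken as the methoxy member's barrier less the trifluoromethyl member's, the gap is +5.8 kcal/mol in the gas phase and +7.5 kcal/mol in the conductor-like model of acetonitrile, a move of 1.7 kcal/mol. Over 212 counted pairs, made of 169 reactions of this class, by size, the median move is 2.8 kcal/mol for a barrier and 0.3 kcal/mol for a gap, and eight gaps of ten move by 0.8 kcal/mol or less; counted over the 99 pairs whose gap is called in the gas phase: the same order in the conductor-like model of acetonitrile in 84, the other order in none, too close to call in 15; this pair is one of those counted. Where a further pair of the class comes in, the gap in the gas phase carries over to the conductor-like model of acetonitrile as it is, within 0.8 kcal/mol in eight cases of ten; a barrier by itself moves by 2.8 kcal/mol in the median, at least twice as far as a gap (0.3 kcal/mol); none of these numbers says how accurate the continuum model is. The gap of this pair moves by 1.7 kcal/mol, which lies beyond the 0.8 kcal/mol of eight in ten; the order of the two holds, with the trifluoromethyl member the lower in the gas phase as in the conductor-like model of acetonitrile.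

How often such an estimate holds was counted on some computed cases of the class; for further cases it may hold less often.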